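Which bonds have to be made and broken in `O=[C:3]=[CH2:6].CS[C:7]#[C:2]C>>CS[C:7]1=[C:2](C)[CH2:6][C:3]1=O`?

The step drawn here, read from left to right, is a [2+2] cycloaddition of a ketene with an alkyne to a cyclobutenone.

Two bonds form: C6-C2 and C3-C7. No bond breaks outright. C6-C3, a double bond in the ketene, drops to a single bond. C7-C2, a triple bond in the alkyne, becomes a double bond. Each of the four labelled carbons takes part in one new bond.

What does each molecule bring to these changes? The ketene `[CH2:6]=[C:3]=O` is a chain of oxygen, C3 and C6 joined by two double bonds. C3 bears the oxygen and no hydrogen, and C6 is a methylene end with two hydrogens. The alkyne `C[C:2]#[C:7]SC` has C7 and C2 joined by its triple bond. C7 bears a methylthio group through the sulfur, and C2 bears a methyl group.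

Which end meets which? The two alkyne carbons carry different groups, so the drawing has to say how the ends pair up. As drawn, the methylene end C6 joins C2, the carbon with the methyl group, and the carbonyl carbon C3 joins C7, the carbon with the sulfur. The sulfur and the oxygen are each bonded to a reacting carbon, and neither takes part in a new bond.

What is new in the product `CS[C:7]1=[C:2](C)[CH2:6][C:3]1=O`? It holds a ring of four carbons, C7, C2, C6 and C3, with a double bond between C7 and C2 and a carbonyl group at C3. C6 is now a methylene group between C2 and C3. The product contains every atom of both starting molecules, and no structure in the scheme carries a formal charge.

Both barriers count from the separated molecules, at B3LYP-D3(BJ)/def2-SVP, with geometries and harmonic frequencies of that level, as ideal gases at 298.15 K and 1 atm each; in this class two molecules meet at the saddle point. A Gibbs free energy of activation adds to the electronic barrier the changes in zero-point energy, thermal enthalpy and, times minus the temperature, entropy. A correction of +14.2 kcal/mol leads from 19.1 kcal/mol in electronic energy to 33.3 kcal/mol in free energy. The entropy term alone comes to +13.4 kcal/mol: at the saddle point two molecules move as one unit, and free motion has turned into vibration. In the 70 reactions counted for this class the median correction is +11.9 kcal/mol, four in five from +10.2 kcal/mol to +13.6 kcal/mol; here it lies over that range. What to try on a further reaction of the class: add 11.9 kcal/mol, allow a margin of 1.7 kcal/mol; at least four cases in five stayed inside that. Here: 31.0 kcal/mol by the sum, 33.3 kcal/mol by the calculation: 2.3 kcal/mol apart, outside the margin.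

How often such an estimate holds was counted on some computed cases of the class; for further cases it may hold less often.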